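`C/[N:2]=[C:3](C)\[C:4](O)=[C:7](/C)N`

Student: If I swap the hydrogen on C7 for an amino group, what does that do to the barrier of this ring closure, and what does the saddle point look like in each case?

Let us read the drawings before any number. The amino member is `C/[N:2]=[C:3](C)\[C:4](O)=[C:7](/C)N>>C[N:2]1[C:3](C)=[C:4](O)[C:7]1(C)N`, and the hydrogen member is `C/[N:2]=[C:3](C)\[C:4](O)=[CH:7]/C>>C[N:2]1[C:3](C)=[C:4](O)[C@@H:7]1C`. In both reactants a chain of four atoms runs N2, C3, C4, C7. N2 carries a methyl group, C3 a methyl group, C4 a hydroxyl group, and C7 a methyl group plus the group that varies. Between reactant and product C7-N2 forms, giving a ring of four atoms. C4-C7 drops to a single bond, C4-C3 rises to a double bond, and C3-N2 drops to a single bond. The varied group therefore sits directly on an atom that gains a bond.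

What would one say from the structures alone? A forecaster reasoned that the lone pair of the amino group conjugates with the neighbouring double bond and, through it, with the imine. It reasoned that this conjugation would stabilise the open reactant of the amino member. The forecaster argued that reaching the saddle point should twist and pyramidalise C7, and that the conjugation would be given up there. The hydrogen member, in the forecaster's view, would have no such stabilisation to give up. The forecaster also thought that an amino group and a methyl group on C7 would be more awkward to turn past the neighbouring groups than a hydrogen and a methyl group. The forecaster concluded that both effects should point the same way.

Now the energies need a convention: energies are given in electronic energy at B3LYP-D3/TZVP in the gas phase, unless something else is named, and a barrier is counted from the reactant as the data set optimised it on its own. The energies are the RGD1 data set's own, at B3LYP-D3/TZVP; the set assigned each saddle point to its reaction with a trained classifier and reports no path followed from any of them at a DFT level; bond orders and charges are ours, at B3LYP-D3(BJ)/def2-SVP on the data set's geometries. On which member has the advantage: the blind forecast that the hydrogen member would have the lower barrier does not hold: the barrier in electronic energy at B3LYP-D3/TZVP in the gas phase (above the reactant as the data set optimised it on its own) for the amino member, 45.0 kcal/mol, is lower than that for the hydrogen member, 61.3 kcal/mol. From one member to the other, the calculation gives that the barrier in electronic energy at B3LYP-D3/TZVP in the gas phase (above the reactant as the data set optimised it on its own) of the amino member lies 16.3 kcal/mol below that of the hydrogen member. On the size of the gap: the blind forecast of 3.0 kcal/mol for the gap by which the hydrogen member would lie below the other, both barriers taken in electronic energy at B3LYP-D3/TZVP in the gas phase (above the reactant as the data set optimised it on its own), came out 19.3 kcal/mol too large.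

Next we look at each saddle point. A word on terms comes here: by bond order is meant the Wiberg bond order in the IAO basis, at B3LYP-D3(BJ)/def2-SVP on the data set's geometries. On position, the transition state of the amino member is early, and the transition state of the hydrogen member is central. The group stands on C7. The bond to ask about is the new one, and the calculation gives that C7-N2 at the transition state of the hydrogen member, 2.20 Å, is shorter than that bond at the transition state of the amino member, 2.26 Å. Where the step comes out in energy is the remaining thing to compare, and the calculation finds that the reaction energy in electronic energy at B3LYP-D3/TZVP in the gas phase (between the molecules of the two sides, each as the data set optimised it on its own) for the hydrogen member, 18.4 kcal/mol, is lower than that for the amino member, 19.5 kcal/mol.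

And the length of the new bond at the transition state, set beside the barrier?

In this pair the lower barrier in electronic energy at B3LYP-D3/TZVP in the gas phase goes with the longer C7-N2 distance at the transition state.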